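How high is the barrier in `Fc1ccccc1[CH2:7][OH:4].C1CC1[CH:2]=[O:3]>>Fc1ccccc1[CH:7]=[O:4].C1CC1[CH2:2][OH:3]`, and what does its transition state look like?

At first sight of these structures the forecaster thought that H7 should leave C7 as a hydride bound for C2 while H4 would pass from O4 to O3. It reasoned that both hydrogens should travel in one concerted passage. The step drawn here, read from left to right, is an uncatalysed transfer of two hydrogens from an alcohol to a carbonyl group. Partner A is `[OH:4][CH2:7]c1ccccc1F`, which bears O4, H4, C7 and H7, and partner B is `[O:3]=[CH:2]C1CC1`, which bears C2 and O3. In partner A, C7 carries the fluorinated ring, the hydroxyl oxygen O4 and H7, and in partner B, C2 carries the cyclopropyl ring and O3. Reading the two sides of the arrow, H7-C7 and O4-H4 break while H7-C2 and H4-O3 form. C7-O4 rises to a double bond, and C2-O3 drops to a single bond.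

The forecaster judged the exchange to be close to balanced in energy. It reasoned that the new carbonyl group on the ring should enjoy stronger conjugation. It argued that no metal or acid would be there to polarise the carbonyl group. It thought that the hydride shift between two carbons should be costly and that the proton shift between the oxygens should make up for this only in part. The forecaster concluded that these two shifts would set the barrier. From the balance in energy it inferred that the transition state should be central. It pictured the proton between the two oxygens with H4-O3 still stretched. It pictured the hydride between the two carbons with H7-C7 elongated.

Now to the calculation, and to the geometry at the top of the climb. The saddle point shows a single imaginary frequency of 1495i cm-1. On the carbon side the path starts from H7-C7 measuring 1.11 Å at the reactant end of the path, and next comes H7-C7 measuring 1.34 Å at the transition state. The forecast of 1.38 Å for H7-C7 is 0.04 Å longer than the calculated value and counts as a hit. Toward C2, H7 shows H7-C2 measuring 1.34 Å, and the path ends with H7-C2 measuring 1.11 Å at the product end of the path. The oxygen side begins with O4-H4 measuring 0.98 Å at the reactant end of the path and reaches O4-H4 measuring 1.21 Å at the transition state. Toward O3, H4 finishes with H4-O3 measuring 0.97 Å at the product end of the path and passes through H4-O3 measuring 1.18 Å at the transition state. The forecast of 1.15 Å for H4-O3 is 0.03 Å shorter than the calculated value and counts as a hit.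

How far has each bond come? Here by bond order is meant the Wiberg bond order in the IAO basis, by charge the IAO charge, at B3LYP-D3(BJ)/def2-SVP. The bond order of H7-C2 at the transition state, 0.46, and that of H4-O3, 0.46, are about the same. The bond order of H7-C7 at the transition state, 0.46, and that of O4-H4, 0.42, are about the same. The four forming and breaking bonds have made 51% of their change in bond order on average at the transition state. The blind forecast that the transition state would be central holds: the saddle point is central. Charge shifts between the molecules as well. Partner A has given up 0.18 e of charge at the transition state, and partner B has taken up 0.18 e of charge at the transition state.

That leaves your question about the height. Here unless the sentence names something else, read every energy as electronic energy at ωB97X-D/def2-SVP on geometries from B3LYP-D3(BJ)/def2-SVP in the gas phase and every barrier as measured from the complex of the two partners. Over the whole step the calculation gives a 4.9 kcal/mol reaction energy in electronic energy between the minima at the two ends of the path at ωB97X-D/def2-SVP//B3LYP-D3(BJ)/def2-SVP in the gas phase. Reaching the shapes of the saddle point has a price for each molecule. The electronic distortion energy of partner B at B3LYP-D3(BJ)/def2-SVP in the gas phase, 16.1 kcal/mol, is smaller than that of partner A, 49.7 kcal/mol. Once distorted, the partners meet with an electronic interaction energy of -47.3 kcal/mol between the two distorted partners at the transition state at B3LYP-D3(BJ)/def2-SVP in the gas phase. The 49.7 kcal/mol of electronic energy to distort partner A, the 16.1 kcal/mol of electronic energy to distort partner B and the electronic interaction energy of -47.3 kcal/mol between them add up to the barrier of 18.5 kcal/mol in electronic energy above the separated molecules at B3LYP-D3(BJ)/def2-SVP in the gas phase. The figure you asked for is a barrier that comes to 34.2 kcal/mol in electronic energy above the complex of the two partners at ωB97X-D/def2-SVP//B3LYP-D3(BJ)/def2-SVP in the gas phase. The blind forecast of 34.0 kcal/mol for the barrier in electronic energy above the complex of the two partners at ωB97X-D/def2-SVP//B3LYP-D3(BJ)/def2-SVP in the gas phase lies 0.2 kcal/mol under the calculated value and counts as a hit.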